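Look first at what stands on the atoms that will react. The bromo member, as drawn, is `Br[c:7]1o[cH:1][cH:9][cH:6]1.C1COC([CH:8]=[O:4])O1>>Br[C@@:7]12O[C@@H:1]([CH:9]=[CH:6]1)[C@H:8](C1OCCO1)[O:4]2`. On C7 of the furan ring sits the bromine atom. C7 is also bonded to C6 and to the ring oxygen, and that same oxygen is bonded to C1, which carries a hydrogen. In the aldehyde `[O:4]=[CH:8]C1OCCO1`, C8 carries a hydrogen, a double bond to O4 and a five-membered ring with two oxygen atoms.

What do all four members share? In each, two bonds form, C1-C8 and C7-O4, and they close a ring of six atoms: C1, C9, C6, C7, O4 and C8. C8-O4 drops to a single bond. C9-C6 rises to a double bond, while C1-C9 and C6-C7 drop to single bonds. The ring oxygen stays bonded to C1 and C7 and ends as a bridge across the new ring, as in the product `Br[C@]12C=C[C@H](O1)[C@H](C1OCCO1)O2`.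

What differs from member to member? Only the group on C7. The methylthio member starts from `CS[c:7]1[cH:6][cH:9][cH:1]o1`, the methoxy member from `CO[c:7]1[cH:6][cH:9][cH:1]o1` and the chloro member from `Cl[c:7]1[cH:6][cH:9][cH:1]o1`, each with the same aldehyde. The group stands directly on a reacting atom, the one that takes up O4. C1, the atom that takes up C8, carries a hydrogen in every member and is reached from C7 through the ring oxygen.

As drawn, the members fall into two pairs. In the bromo and chloro members a single atom stands on C7. In the methoxy and methylthio members C7 bears an oxygen or a sulfur atom that in turn carries a methyl group. In each product C7 has four neighbours: the group, C6, the ring oxygen and O4. In the methoxy member three of these are oxygen atoms.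

How high does each member have to climb to reach its transition state? As a convention for all that comes, unless something else is named, an energy here is an electronic energy at ωB97M-V/def2-TZVP on geometries from B3LYP-D3(BJ)/def2-SVP in the gas phase and a barrier is counted from the separated molecules. Each member's transition state is the exo one; the endo paths are not compared here. In rising order of the barrier in electronic energy above the separated molecules at ωB97M-V/def2-TZVP//B3LYP-D3(BJ)/def2-SVP in the gas phase: the methoxy member, 11.0 kcal/mol; the methylthio member, 16.5 kcal/mol; the chloro member, 19.7 kcal/mol, and the bromo member, 20.3 kcal/mol, about the same. Across the members the calculation gives a range of 9.3 kcal/mol between the lowest and the highest value of the barrier in electronic energy above the separated molecules at ωB97M-V/def2-TZVP//B3LYP-D3(BJ)/def2-SVP in the gas phase in the series. Beside it stands a range of 10.3 kcal/mol between the lowest and the highest value of the barrier in electronic energy above the separated molecules at B3LYP-D3(BJ)/def2-SVP in the gas phase in the series.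

Which other quantity changes from member to member along with these barriers? Take one candidate at a time, and begin with the two ends of the step: how does each product compare with its separated molecules? In rising order of the reaction energy in electronic energy between the separate, relaxed molecules of the two sides at ωB97M-V/def2-TZVP//B3LYP-D3(BJ)/def2-SVP in the gas phase: the methoxy member, -10.4 kcal/mol; the chloro member, -4.6 kcal/mol, and the bromo member, -4.0 kcal/mol, and the methylthio member, -3.8 kcal/mol, about the same.

The next question concerns the transition state itself, and it is put in terms of bond order: by bond order is meant the Wiberg bond order in the IAO basis, at B3LYP-D3(BJ)/def2-SVP. Two bonds form in this step. Which of C1-C8 and C7-O4 has come further in each member? In the pair with a methyl group, at the transition state of the methoxy member, C7-O4 is less advanced than C1-C8, and C1-C8 is further along than C7-O4 at the transition state of the methylthio member. In the pair with a single atom on C7, at the transition state of the bromo member, C1-C8 is further along than C7-O4, and at the transition state of the chloro member, C1-C8 is further along than C7-O4.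

And where does the transition state stand on the path between the two sides? The transition state is central in all four members.

How much of its change has each bond made at that point? Take C1-C8 on its own. In rising order of the share of its change in bond order that C1-C8 has made at the transition state: the chloro member, 63%, and the bromo member, 64%, and the methoxy member, 64%, about the same; the methylthio member, 70%. And C7-O4, the bond that closes on the atom bearing the varied group? In rising order of the share of its change in bond order that C7-O4 has made at the transition state: the methoxy member, 26%; the methylthio member, 33%, and the chloro member, 35%, and the bromo member, 36%, about the same.

The same two bonds can also be read as distances. In rising order of the length of C1-C8 at the transition state: the methylthio member, 1.77 Å; the methoxy member, 1.83 Å, and the bromo member, 1.84 Å, and the chloro member, 1.84 Å, about the same. Now the other new bond. In rising order of the length of C7-O4 at the transition state: the bromo member, 2.05 Å, and the chloro member, 2.05 Å, about the same; the methylthio member, 2.12 Å; the methoxy member, 2.17 Å. Does this distance go along with the barrier in these four members?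

Among the four members, in every pair that differs in both, the lower barrier in electronic energy above the separated molecules at ωB97M-V/def2-TZVP//B3LYP-D3(BJ)/def2-SVP in the gas phase goes with the longer C7-O4 distance at the transition state.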